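`O=c1o[cH:2][cH:5][cH:1][cH:7]1.CS(=O)(=O)/[CH:9]=[CH:6]/C>>CS(=O)(=O)[C@H:9]1[C@@H:7]2C(=O)O[C@@H:2]([CH:5]=[CH:1]2)[C@@H:6]1C`

`O=c1o[cH:2][cH:5][cH:1][cH:7]1.COB(OC)/[CH:9]=[CH:6]/C>>COB(OC)[C@@H:9]1[C@H:7]2C(=O)O[C@H:2]([CH:5]=[CH:1]2)[C@H:6]1C`

The two reactions shown share their class: either one, taken from left to right as drawn, is a Diels-Alder reaction of a 2-pyrone with an alkene.

Both reactions, the methylsulfonyl member and the dimethoxyboryl member, share one left-hand partner, the pyrone, and one set of bond changes. The pyrone is a six-membered ring made up of the carbonyl carbon, the ring oxygen and the four carbons C2, C5, C1 and C7, with C2 bonded to the ring oxygen and C7 to the carbonyl carbon. The other molecule on the left-hand side is an open-chain alkene with the double bond C9-C6, and C6 carries a methyl group. The right-hand side of each reaction holds one bicyclic product. It has two bonds that the left-hand side lacks: C7-C9 and C2-C6. No bond breaks. C9-C6, C7-C1 and C5-C2 each drop to a single bond, and C1-C5 rises to a double bond. C2 and C7 are now bridgeheads, linked by three two-atom bridges: the carbonyl carbon with the ring oxygen, C5 with C1, and C6 with C9.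

The one group that is changed sits on C9: a methylsulfonyl group, bonded through sulfur, in the methylsulfonyl member, and a dimethoxyboryl group, bonded through boron, in the dimethoxyboryl member. On the left-hand side it stands on an alkene carbon. On the right-hand side it stands on a ring carbon bonded to C7 and C6. On both sides, then, it is attached directly to an atom whose bonds change.

One definition serves both members: right-hand side less left-hand side, taken between the separate, relaxed molecules of the two sides; lower means more negative or less positive, and a lower member is named only where the two differ by more than 1.0 kcal/mol; the structures of reactants and products were optimised once, in the gas phase, and both media use them; the four reaction energies are electronic energies, computed at B3LYP-D3(BJ)/def2-SVP.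

The reaction energies in the gas phase are -29.1 kcal/mol (the methylsulfonyl member) and -22.8 kcal/mol (the dimethoxyboryl member); the two differ by 6.3 kcal/mol, with the methylsulfonyl member the lower.

In a conductor-like polarizable continuum model of acetonitrile the reaction energy of the methylsulfonyl member is -27.4 kcal/mol and that of the dimethoxyboryl member -22.0 kcal/mol: a difference of 5.4 kcal/mol, and the methylsulfonyl member lies lower.

The difference, the dimethoxyboryl member's reaction energy less the methylsulfonyl member's, is what a formal exchange would cost or give: the dimethoxyboryl member's reaction forwards together with the methylsulfonyl member's backwards.

On going from the gas phase to the conductor-like model of acetonitrile the reaction energy of the methylsulfonyl member shifts by +1.7 kcal/mol, the one of the dimethoxyboryl member by +0.8 kcal/mol; that takes the difference from +6.3 kcal/mol to +5.4 kcal/mol: a change of 0.9 kcal/mol.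

Within the class (178 counted pairs from 125 reactions), the median sizes are 1.0 kcal/mol for the shift of a reaction energy and 0.4 kcal/mol for the change of a difference; in eight pairs out of ten the change stays at 0.8 kcal/mol or less; 124 pairs can be ranked in the gas phase, and in the conductor-like model of acetonitrile the ranking is unchanged in 115, reversed in none and lost, as too close, in 9; this pair is part of that count.

For one more pair from the class, the difference in the gas phase serves as the estimate in the conductor-like model of acetonitrile, to within 0.8 kcal/mol eight times out of ten; in 115 of the 124 ranked pairs the lower member stays the same; the 0.4 kcal/mol of a difference compares with 1.0 kcal/mol for a reaction energy on its own: at least double; the 0.8 kcal/mol reflects how the differences scatter, not how accurate the continuum model is.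

Held against that rule, this pair's difference changes by 0.9 kcal/mol, outside the rule's 0.8 kcal/mol; the methylsulfonyl member stays the lower member, in the gas phase and in the conductor-like model of acetonitrile.

How often such an estimate holds was counted on some computed cases of the class; for further cases it may hold less often.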